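`C/C(c1cccnc1)=[C:6]1/[CH2:3][C:1](=O)[O:9]1`

C3-C1 and O9-C6 are the two bonds that have to break in `C/C(c1cccnc1)=[C:6]1/[CH2:3][C:1](=O)[O:9]1>>CC(c1cccnc1)=[C:6]=[CH2:3].O=[C:1]=[O:9]`. As drawn, from left to right, this step is a loss of carbon dioxide from a 4-alkylidene beta-lactone to an allene. The reactant `C/C(=[C:6]1/[CH2:3][C:1](=O)[O:9]1)c1cccnc1` is built on a ring of four atoms: C6, the methylene carbon C3, the carbonyl carbon C1 and the ring oxygen O9. C1 carries the carbonyl oxygen outside the ring, in addition to its ring bonds to C3 and O9. C3 bears two hydrogens. C6 is bonded to C3 and O9 inside the ring, and outside it C6 has a double bond to a carbon bearing a methyl group and a pyridine ring, attached through the ring carbon beta to nitrogen. C3-C1 and O9-C6 share no atom, so breaking both divides the ring into the pair C3 and C6 and the pair C1 and O9. No bond forms between atoms that are apart in the reactant. In the allene `[CH2:3]=[C:6]=C(C)c1cccnc1`, C3-C6 rises to a double bond, and C6 now bears two double bonds, with C3 as a methylene end. In carbon dioxide, `O=[C:1]=[O:9]`, C1-O9 rises to a double bond, and C1 bears two double bonds to oxygen. B3LYP-D3(BJ)/def2-SVP for energies, geometries and harmonic frequencies alike, an ideal gas at 298.15 K and 1 atm; in this class one molecule passes through the saddle point, and barriers count from the reactant at its lowest located minimum. To reach a free energy of activation the electronic barrier is corrected for zero-point energy, for thermal enthalpy and, through minus the temperature times its change, for entropy. In electronic energy the barrier is 47.7 kcal/mol, in free energy 43.5 kcal/mol: this step's correction comes to -4.2 kcal/mol. By itself the entropy term is -1.7 kcal/mol: on one molecule's way to the saddle point, translation and nearly all rotation stay as they were. In the 60 steps counted for this class the median correction is -3.9 kcal/mol, four in five from -4.5 kcal/mol to -3.1 kcal/mol; this step's correction lies inside that range. With 3.9 kcal/mol taken off, the electronic barrier met the barrier in free energy within 0.8 kcal/mol in at least four of five counted steps; the same serves for a further step of the class. Checked on this step itself: 43.8 kcal/mol from the rule, 43.5 kcal/mol from the calculation, a distance of 0.3 kcal/mol, inside the margin.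

How often such an estimate holds was counted on some computed cases of the class; for further cases it may hold less often.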